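Question: along the path of `[cH:7]1[cH:10][n:11][n:6][cH:8][n:3]1.C=CC(=O)[CH:4]=[CH2:9]>>C=CC(=O)[C@@H:4]1[C@@H:10]2[CH:7]=[N:3][C@@H:8]([N:6]=[N:11]2)[CH2:9]1`, which bonds change, how high is the barrier, where does the transition state lie, and how do the two new bonds compare in their progress?

The step drawn here, read from left to right, is a Diels-Alder reaction of an azine with an alkene.

At the reactant end of the path stand two molecules. The azine `[cH:7]1[cH:10][n:11][n:6][cH:8][n:3]1` is a six-membered ring of C7, C10, N11, N6, C8 and N3. Its two ring carbons C10 and C8 are linked by two routes, one through C7 and N3, the other through N11 and N6. The alkene `C=CC(=O)[CH:4]=[CH2:9]` is a ketone with a vinyl group on each side of its carbonyl carbon. One of these vinyl groups takes part: C4 is the carbon attached to the carbonyl carbon, and C9 is its methylene end. The other vinyl group and the carbonyl group stand unchanged in the drawn product.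

Reading across the arrow, two bonds form, C10-C4 and C8-C9. C4-C9 drops to a single bond. Each of C10-N11, N6-C8, C7-C10 and C8-N3 drops to a single bond. Each of N11-N6 and C7-N3 rises to a double bond. No hydrogen moves. In the product `C=CC(=O)[C@H:4]1[CH2:9][C@H:8]2[N:3]=[CH:7][C@@H:10]1[N:11]=[N:6]2`, C10 and C8 are bridgeheads joined by three bridges of two atoms each: C7 and N3, N11 and N6, C4 and C9.

That leaves the open points. How high is the barrier between these two structures? Where on the path does the transition state stand? Does an intermediate lie on the way? Do C10-C4 and C8-C9 change one after the other or together?

Barriers are counted from the complex of the two partners; unless something else is named they are given in electronic energy, in the gas phase, at B3LYP-D3(BJ)/def2-SVP. By bond order is meant the Wiberg bond order in the IAO basis, by charge the IAO charge.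

On the climb, the atoms to watch are the two pairs that must bond, C10 with C4 and C8 with C9. At 23% of the stretch of the path in which the bonds change the electronic energy at B3LYP-D3(BJ)/def2-SVP in the gas phase is 13.1 kcal/mol above the complex of the two partners, with C10-C4 at 2.51 Å (bond order 0.10), C8-C9 at 2.37 Å (0.14).

Next in view is the top of the path, the saddle point at which the ring and the alkene are joined by two partial bonds. Where does it stand? The transition state comes at 53% of the stretch of the path in which the bonds change, and judged by how far the bond changes have come, the transition state is central. In the calculation, the ketone's carbonyl group there is s-cis to the reacting double bond C4-C9. How high is this top? The climb comes out as a 20.4 kcal/mol barrier in electronic energy above the complex of the two partners at B3LYP-D3(BJ)/def2-SVP in the gas phase, beside a 22.3 kcal/mol barrier in electronic energy above the complex of the two partners at ωB97M-V/def2-TZVP//B3LYP-D3(BJ)/def2-SVP in the gas phase.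

Does an intermediate interrupt the way from one end to the other? The path runs in one stage.

How do the two new bonds compare in their progress? C10-C4 reaches half of its change at 63% of the stretch of the path in which the bonds change, and C8-C9 reaches half of its change at 55% of that stretch.

The same two pairs of atoms are the thing to look at once more, now on the far side of the saddle point, where the bridge of C4 and C9 is taking shape between the bridgeheads. At 98% of the stretch of the path in which the bonds change the electronic energy at B3LYP-D3(BJ)/def2-SVP in the gas phase is 2.9 kcal/mol below the complex of the two partners, with C10-C4 at 1.74 Å (bond order 0.84), C8-C9 at 1.59 Å (0.92). The point at 98% of that stretch is not the path's end: its energy stands 4.9 kcal/mol above the minimum at the product end of the path. The calculation gives a reaction energy of -7.8 kcal/mol in electronic energy between the minima at the two ends of the path at B3LYP-D3(BJ)/def2-SVP in the gas phase. For steps of this kind the more reliable ωB97M-V/def2-TZVP puts the reaction energy about 6 kcal/mol lower than B3LYP-D3(BJ)/def2-SVP does, which would make it about -14 kcal/mol for this step.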